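Note to self, for when I reread this. The reactant `[OH+]=C([CH:5]=[CH2:6])/[CH:1]=[CH:4]/c1ccc(C(F)(F)F)cc1` is a cation with the formal charge drawn on oxygen, and the carbon bearing that oxygen carries two alkenyl arms. One arm is a plain vinyl group: C5 sits on the oxygen-bearing carbon and C6 is a bare methylene end. In the other arm C1 sits on the oxygen-bearing carbon, and C4 carries a phenyl ring with a trifluoromethyl group in the para position. The outer ends of the two arms are C6 and C4, so these are the atoms that have to meet.

As drawn, from left to right, this step is a Nazarov cyclisation.

The product `OC1=[CH:1][C@H:4](c2ccc(C(F)(F)F)cc2)[CH2:6][CH+:5]1` has a five-membered carbon ring. Going through the drawn change, C6-C4 forms, C6-C5 drops to a single bond, and C1-C4 drops to a single bond, as does the carbon-oxygen double bond. The positive charge now stands on C5, and the hydroxyl group stays on a ring carbon that is double-bonded to C1.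

How high is the saddle point on the way there? Does that height depend on the kind of energy quoted? And from which point on the surface is it being counted?

Time to fix the convention: barriers are counted from the reactant at its lowest located minimum; unless something else is named they are given in electronic energy, in the gas phase, at ωB97M-V/def2-TZVP//B3LYP-D3(BJ)/def2-SVP. For this step the calculation finds a barrier of 22.2 kcal/mol in electronic energy above the reactant at its lowest located minimum at ωB97M-V/def2-TZVP//B3LYP-D3(BJ)/def2-SVP in the gas phase.

Now up the ladder of energy kinds. Next on it stands a barrier of 21.4 kcal/mol in electronic energy with zero-point energy above the reactant at its lowest located minimum at ωB97M-V/def2-TZVP//B3LYP-D3(BJ)/def2-SVP in the gas phase. Going from electronic energy to electronic energy with zero-point energy at B3LYP-D3(BJ)/def2-SVP in the gas phase moves the barrier, counted from the reactant at its lowest located minimum, by 0.8 kcal/mol, which counts as about the same.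

The following rung holds a barrier of 20.6 kcal/mol in enthalpy above the reactant at its lowest located minimum at ωB97M-V/def2-TZVP//B3LYP-D3(BJ)/def2-SVP in the gas phase. Going from electronic energy to enthalpy at B3LYP-D3(BJ)/def2-SVP in the gas phase lowers the barrier, counted from the reactant at its lowest located minimum, by 1.6 kcal/mol.

Then comes a barrier of 22.3 kcal/mol in free energy (harmonic, 1 atm) above the reactant at its lowest located minimum at ωB97M-V/def2-TZVP//B3LYP-D3(BJ)/def2-SVP in the gas phase. Going from electronic energy to free energy (harmonic, 1 atm) at B3LYP-D3(BJ)/def2-SVP in the gas phase moves the barrier, counted from the reactant at its lowest located minimum, by 0.1 kcal/mol, which counts as about the same.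

The treatment of low modes after Grimme gives each vibration an entropy lying between that of a harmonic oscillator and that of a free rotor, the softer the vibration the closer to the rotor, while zero-point energy and enthalpy stay harmonic. Here the calculation has a barrier of 22.1 kcal/mol in free energy (low modes after Grimme, 1 atm) above the reactant at its lowest located minimum at ωB97M-V/def2-TZVP//B3LYP-D3(BJ)/def2-SVP in the gas phase.

Last on the ladder is the standard state. On the harmonic side the change brings a barrier of 22.3 kcal/mol in free energy (harmonic, 1 M) above the reactant at its lowest located minimum at ωB97M-V/def2-TZVP//B3LYP-D3(BJ)/def2-SVP in the gas phase. For the Grimme treatment it brings a barrier of 22.1 kcal/mol in free energy (low modes after Grimme, 1 M) above the reactant at its lowest located minimum at ωB97M-V/def2-TZVP//B3LYP-D3(BJ)/def2-SVP in the gas phase.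

That leaves the starting point. Every count so far began at the reactant at its lowest located minimum. Which other zero is there? The path itself starts from a minimum of its own. The saddle point then has a barrier of 20.8 kcal/mol in electronic energy above the minimum at the reactant end of the path at ωB97M-V/def2-TZVP//B3LYP-D3(BJ)/def2-SVP in the gas phase.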